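Notes for later, on this step. Reactant end: two separate molecules, `CC(=O)C#[N+][O-]` and `COCC(=O)C(F)F`, with every bond as drawn. The full step, labelled, is `CC(=O)[C:5]#[N+:2][O-:4].COC[C:7](C(F)F)=[O:9]>>COC[C@:7]1(C(F)F)[O:4][N:2]=[C:5](C(C)=O)[O:9]1`. As drawn, from left to right, this step is a 1,3-dipolar cycloaddition of a nitrile oxide to a carbonyl group.

In the left-hand molecule, C5 carries an acetyl group and is triple-bonded to N2. N2 has the formal plus charge and is singly bonded to O4, which has the formal minus charge. In the right-hand molecule, C7 is the carbonyl carbon, double-bonded to O9, and it also carries a methoxymethyl group and a difluoromethyl group. Neither of those two groups is touched in the drawing.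

Now compare the two sides. Two bonds form: C5-O9 and O4-C7. O9-C7 drops to a single bond. C5-N2 is drawn triple on the left and double on the right. Reading round the drawn product gives C7, O4, N2, C5, O9 and back to C7, so a ring closes. That ring has five members: two carbons, two oxygens and one nitrogen. The formal charges are gone from the drawn product.

Conventions for these notes: unless something else is named, an energy here is an electronic energy at B3LYP-D3(BJ)/def2-SVP in the gas phase, and a barrier is counted from the complex of the two partners. Charges are IAO charges and bond orders are Wiberg bond orders in the IAO basis.

Now the path. The atoms to watch are C5 and O9 on one side, O4 and C7 on the other. At 3% of the stretch of the path in which the bonds change the electronic energy at B3LYP-D3(BJ)/def2-SVP in the gas phase is 9.1 kcal/mol above the complex of the two partners, with C5-O9 at 2.38 Å (bond order 0.05), O4-C7 at 2.45 Å (0.08).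

Where does the transition state lie? The transition state comes at 44% of the stretch of the path in which the bonds change. How high does the path stand there? The climb comes out as a 17.4 kcal/mol barrier in electronic energy above the complex of the two partners at B3LYP-D3(BJ)/def2-SVP in the gas phase, with an 18.2 kcal/mol barrier in electronic energy above the complex of the two partners at ωB97M-V/def2-TZVP//B3LYP-D3(BJ)/def2-SVP in the gas phase beside it. And by bond order, where does the transition state stand? The two forming bonds have made 31% of their change in bond order at the transition state, on average: by that measure (under 40% early, over 60% late) it is early; where it lies on the way, in per cent of the stretch, is another measure. The path runs in one stage.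

Back to the new bonds, C5-O9 and O4-C7. At 98% of the stretch of the path in which the bonds change the electronic energy at B3LYP-D3(BJ)/def2-SVP in the gas phase is 14.5 kcal/mol below the complex of the two partners, with C5-O9 at 1.42 Å (bond order 0.97), O4-C7 at 1.54 Å (0.85). At 98% of that stretch the path is not yet at its end: the energy there lies 6.6 kcal/mol above the minimum at the product end of the path. The step has a -21.1 kcal/mol reaction energy in electronic energy between the minima at the two ends of the path at B3LYP-D3(BJ)/def2-SVP in the gas phase. B3LYP-D3(BJ)/def2-SVP puts this step's reaction energy too high: on the same geometries ωB97M-V/def2-TZVP gives -30.0 kcal/mol.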